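Start with what is drawn, and with the groups on and next to the reacting atoms: `CC(=O)OC[C@@H:9](C)[C:6](=O)[N:5]=[N+:8]=[N-:2]>>CC(=O)OC[C@@H:9](C)[N:5]=[C:6]=O.[N:8]#[N:2]`. As drawn, from left to right, this step is a Curtius rearrangement.

What stands on the left? One molecule, an acyl azide. Its carbonyl carbon is C6, and C6 bears a doubly bonded oxygen, the azide nitrogen N5 and the stereocentre C9. The azide is a chain of three nitrogens: N5 on C6, then N8 with a formal plus charge, then N2 with a formal minus charge. Both N5-N8 and N8-N2 are drawn as double bonds.

And what does C9 carry? A hydrogen, a methyl group, a methylene group and C6. The methylene group leads through an oxygen to an acetate ester. No atom of that ester has a label, and none of its bonds changes. No ring is drawn on either side of the arrow.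

Which bonds must change? Two bonds break, and they are C9-C6 and N5-N8. One bond forms, and that is C9-N5. Two further bonds change their order: C6-N5 rises to a double bond, and N8-N2 rises to a triple bond.

What is new on the right? Two molecules stand there. One is an isocyanate, in which N5 now bears C9 and C6 bears only N5 and its oxygen, each by a double bond. The other is dinitrogen, made of N8 and N2, and it carries no formal charge. At C9 the hydrogen, the methyl group and the methylene group stay in place, and the drawn stereocentre has N5 in the position that C6 holds on the left.

B3LYP-D3(BJ)/def2-SVP for energies, geometries and harmonic frequencies alike, an ideal gas at 298.15 K and 1 atm; in this class one molecule passes through the saddle point, and barriers count from the reactant at its lowest located minimum. A Gibbs free energy of activation adds to the electronic barrier the changes in zero-point energy, thermal enthalpy and, times minus the temperature, entropy. This reaction's barrier: 35.4 kcal/mol in electronic energy, 31.6 kcal/mol in free energy; the correction is -3.8 kcal/mol. By itself the entropy term is -1.3 kcal/mol: on one molecule's way to the saddle point, translation and nearly all rotation stay as they were. Four in five of 220 counted reactions of the class show a correction from -4.9 kcal/mol to -3.1 kcal/mol, median -3.6 kcal/mol; here it lies inside that range. A margin of 1.3 kcal/mol around the electronic barrier less 3.6 kcal/mol took in at least four in five of these reactions: keep it for a further reaction. 35.4 kcal/mol less 3.6 kcal/mol leaves 31.8 kcal/mol; computed: 31.6 kcal/mol; the gap, 0.2 kcal/mol, lies inside the margin. This step's electronic barrier is better taken from ωB97M-V/def2-TZVP, which on the same geometries gives 27.2 kcal/mol.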